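I begin at the reactant end of the path, and I begin with what is drawn. The step is `O=[N+]([O-])c1ccc([C:8]#[N+:9][CH2-:4])cc1.CS[C:6]#[CH:1]>>CS[C:6]1=[CH:1][C:8](c2ccc([N+](=O)[O-])cc2)=[N:9][CH2:4]1`. The step drawn here, read from left to right, is a 1,3-dipolar cycloaddition of a nitrile ylide to an alkyne.

I take the partner with the nitro group. I walk along it atom by atom. An aryl ring carries the nitro group on one side and C8 on the opposite side. C8 is triple-bonded to N9. N9 has a formal positive charge. N9 is bonded to C4. C4 is a methylene end with a formal negative charge.

Now the other partner. A methyl group is bonded to sulfur. The sulfur is bonded to C6. C6 is triple-bonded to C1. C1 carries one hydrogen. So this partner is a terminal alkyne with sulfur on its inner carbon.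

Next I read the right side. The product holds a five-membered ring. Its atoms are C6, C1, C8, N9 and C4. I go round it. C6 is joined to C1, C1 to C8, C8 to N9, N9 to C4, and C4 back to C6. Two bonds form: C8-C1 and C4-C6. Those are the bonds I will watch. C8-N9 is drawn triple on the left and double on the right. C1-C6 is also drawn triple on the left and double on the right. The aryl ring stays on C8, and the sulfur stays on C6.

I fix the terms for the numbers now. Unless something else is named, an energy here is an electronic energy at B3LYP-D3(BJ)/def2-SVP in the gas phase and a barrier is counted from the complex of the two partners. The bond orders are of Wiberg's kind, in the IAO basis.

I move along the path. How long are C8-C1 and C4-C6 on the way to the top? 25% into the stretch of the path in which the bonds change, the electronic energy at B3LYP-D3(BJ)/def2-SVP in the gas phase stands at 9.1 kcal/mol above the complex of the two partners; C8-C1 is 2.31 Å long (bond order 0.22), C4-C6 is 2.72 Å long (0.14).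

Where does the transition state lie? The transition state is reached at 26% of the stretch of the path in which the bonds change. Early or late is judged here by the bond orders: on average the two forming bonds have come 18% of their way at the transition state (early under 40%, late over 60%), which makes it early; the place on the way, in per cent of the stretch, is a second measure.

How high is the barrier? In the calculation the step has a 9.1 kcal/mol barrier at B3LYP-D3(BJ)/def2-SVP in the gas phase, in electronic energy, above the complex of the two partners. Beside it stands a 10.2 kcal/mol barrier at ωB97M-V/def2-TZVP//B3LYP-D3(BJ)/def2-SVP in the gas phase, in electronic energy, above the complex of the two partners. Along the path the bonds change in one stage.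

I go on past the top, to the other side of the path. How long are C8-C1 and C4-C6 there? 98% into the stretch of the path in which the bonds change, the electronic energy at B3LYP-D3(BJ)/def2-SVP in the gas phase stands at 65.6 kcal/mol below the complex of the two partners; C8-C1 is 1.55 Å long (bond order 1.05), C4-C6 is 1.68 Å long (0.93). The point at 98% of that stretch is not the path's end: its energy stands 25.3 kcal/mol above the minimum at the product end of the path. The calculation gives a -90.9 kcal/mol reaction energy at B3LYP-D3(BJ)/def2-SVP in the gas phase, in electronic energy, between the minima at the two ends of the path.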